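`Cc1ccc([C:1]2=[C:5](C(F)(F)F)[CH2:4][C:9](=[O:6])[CH2:2]2)cc1`

C9 is a ketone carbon with O6 on it, and it has a methylene group on each side, C2 and C4. Next to those stand C1, which carries the para-tolyl group, and C5, which carries the trifluoromethyl group, and a double bond joins C1 and C5. That is the left side of this reaction: `Cc1ccc([C:1]2=[C:5](C(F)(F)F)[CH2:4][C:9](=[O:6])[CH2:2]2)cc1>>Cc1ccc([C:1]([C:5](C(F)(F)F)=[CH2:4])=[CH2:2])cc1.[C-:9]#[O+:6]`. The ring on the left has five atoms. Two bonds break, C4-C9 and C2-C9, and C9 leaves with O6 as carbon monoxide. In what remains, C4-C5 rises to a double bond and C1-C2 rises to a double bond, while C5-C1 drops to a single bond; in the carbon monoxide, C9-O6 rises to a triple bond. The step drawn here, read from left to right, is a cheletropic loss of carbon monoxide from a cyclic ketone to a diene.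

How high is the pass between the ketone and these two products? I want one number for my notebook, but a calculation can offer several for the same saddle point. So where does the count start, and what does the choice of method do to the figure?

For a start, what follows is electronic energy at ωB97M-V/def2-TZVP on geometries from B3LYP-D3(BJ)/def2-SVP in the gas phase wherever nothing else is named, with each barrier counted from the reactant at its lowest located minimum. The ketone faces a barrier of 56.9 kcal/mol in electronic energy above the reactant at its lowest located minimum at ωB97M-V/def2-TZVP//B3LYP-D3(BJ)/def2-SVP in the gas phase.

The path itself begins at a minimum of its own, and that is a second place to start counting. Seen from that start, the saddle point stands at a barrier of 56.8 kcal/mol in electronic energy above the minimum at the reactant end of the path at ωB97M-V/def2-TZVP//B3LYP-D3(BJ)/def2-SVP in the gas phase.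

Next question: what does the method do to the number? Keeping the structures of the saddle point and of the minima on both sides as B3LYP-D3(BJ)/def2-SVP gave them, the barrier in electronic energy above the reactant at its lowest located minimum in the gas phase is 55.8 kcal/mol at B3LYP-D3(BJ)/def2-SVP, 54.2 kcal/mol at B3LYP-D3(BJ)/6-31G(d), 62.9 kcal/mol at PBE0-D3(BJ)/def2-SVP, 60.4 kcal/mol at ωB97X-D/6-311+G(d,p) and 56.9 kcal/mol at ωB97M-V/def2-TZVP.

Take the changes one at a time. Set against B3LYP-D3(BJ)/def2-SVP, B3LYP-D3(BJ)/6-31G(d)//B3LYP-D3(BJ)/def2-SVP lowers the barrier, counted from the reactant at its lowest located minimum, by 1.6 kcal/mol, both in electronic energy in the gas phase. Then comes the next method, and set against B3LYP-D3(BJ)/def2-SVP, PBE0-D3(BJ)/def2-SVP//B3LYP-D3(BJ)/def2-SVP raises the barrier, counted from the reactant at its lowest located minimum, by 7.1 kcal/mol, both in electronic energy in the gas phase. The third change reads the same way round: set against B3LYP-D3(BJ)/def2-SVP, ωB97X-D/6-311+G(d,p)//B3LYP-D3(BJ)/def2-SVP raises the barrier, counted from the reactant at its lowest located minimum, by 4.6 kcal/mol, both in electronic energy in the gas phase.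

A chemist also picks a solvent, so what happens to the climb once a continuum surrounds the molecule? Going from the gas phase to a conductor-like polarizable continuum model of acetonitrile at B3LYP-D3(BJ)/def2-SVP, in electronic energy, raises the barrier, counted from the reactant at its lowest located minimum, by 2.1 kcal/mol. With the other model of that same solvent, going from the gas phase to the SMD (solvation model based on density) continuum model of acetonitrile at B3LYP-D3(BJ)/def2-SVP, in electronic energy, raises the barrier, counted from the reactant at its lowest located minimum, by 4.2 kcal/mol. Turning to the second solvent, going from the gas phase to a conductor-like polarizable continuum model of toluene at B3LYP-D3(BJ)/def2-SVP, in electronic energy, raises the barrier, counted from the reactant at its lowest located minimum, by 1.2 kcal/mol. Its other model gives the last entry for the barrier: going from the gas phase to the SMD (solvation model based on density) continuum model of toluene at B3LYP-D3(BJ)/def2-SVP, in electronic energy, raises the barrier, counted from the reactant at its lowest located minimum, by 3.4 kcal/mol.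

Where does the step lead? The step carries a 30.7 kcal/mol reaction energy in electronic energy between the minima at the two ends of the path at B3LYP-D3(BJ)/def2-SVP in the gas phase. The path closes with a 25.0 kcal/mol reaction energy in electronic energy between the minima at the two ends of the path at ωB97M-V/def2-TZVP//B3LYP-D3(BJ)/def2-SVP in the gas phase.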